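Which groups sit on the reacting atoms? Take the drawing in front of you: `O=[C:8]1[CH2:6][C@:4](c2ccccc2)(C2CCC2)[O:5]1>>O=[C:8]=[O:5].c1ccc([C:4](C2CCC2)=[CH2:6])cc1`. As drawn, from left to right, this step is a loss of carbon dioxide from a beta-lactone ([2+2] cycloreversion to an alkene).

Start with the beta-lactone, a four-membered ring of C4, C6, C8 and O5. What does C4 carry beyond its two ring bonds? It bears a phenyl ring and a cyclobutyl ring, each joined to it through a single carbon, and the drawing marks C4 as a stereocentre. What sits on C6? You find two hydrogens there: it is a methylene group between C4 and C8. And C8? It is a carbonyl carbon, with its oxygen outside the ring and a single bond to O5 inside it.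

Which bonds change? Two bonds break, and you can name them from the drawing. C6-C8 breaks. C4-O5 breaks. What happens to the atoms left behind? C6-C4 rises to a double bond, and O5-C8 rises to a double bond. Where does that leave you? You have two molecules in place of one. Carbon dioxide holds C8, O5 and the carbonyl oxygen. The alkene holds C4 and C6, with a methylene end at C6 and the phenyl ring attached directly to its other alkene carbon. Does the alkene have a stereocentre? It has none.

All barriers rest on electronic energies from B3LYP-D3(BJ)/def2-SVP; the structures are the gas-phase ones throughout, and a solvent model is laid on them in single-point calculations; barriers are heights above the reactant at its lowest located minimum. The barrier of this step is 32.0 kcal/mol in the gas phase, 25.7 kcal/mol in a conductor-like polarizable continuum model of acetonitrile; that makes a shift of -6.3 kcal/mol. Looking at all 172 counted steps of this class, the same change of medium shifts the barrier by -4.1 kcal/mol in the median, and by -6.8 kcal/mol to -0.6 kcal/mol in eight of ten; this step, itself counted, lies within that span. Should a further step of the class come up, to get the barrier in the conductor-like model of acetonitrile, take 4.1 kcal/mol off the one in the gas phase; the margin that goes with the estimate is 3.5 kcal/mol (so far does the span reach from its median); the margin is on the shift alone, not on how true the continuum model is; with 3.5 kcal/mol of margin on 4.1 kcal/mol, eight cases of ten share the sign of the shift, while its size runs from -6.8 kcal/mol to -0.6 kcal/mol. This step's barrier by the rule is 32.0 kcal/mol less 4.1 kcal/mol, which is 27.9 kcal/mol, beside 25.7 kcal/mol computed in the conductor-like model of acetonitrile; the two lie 2.2 kcal/mol apart, inside the margin; without the 4.1 kcal/mol of the rule the gap is 6.3 kcal/mol.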